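`C[N:6]([NH2:9])[CH:8](C)[C:1](=O)O`

As drawn, the reactant carries a carboxylic acid group on C8 and a methyl group on N6, and C8 is bonded directly to N6, in the reaction `C[N:6]([NH2:9])[CH:8](C)[C:1](=O)O>>[H]/[N:9]=[N+:6](/C)[CH-:8]C.O=[CH:1]O`. The steps of one class all share one pattern of changing bonds between the same elements; in this step a carbon-hydrogen bond forms, a carbon-carbon bond breaks, a hydrogen-nitrogen bond breaks and a nitrogen-nitrogen single bond becomes a double bond; the members are steps that start from one molecule, taken from a public data set and computed anew. The class takes in which changing bonds share an atom and leaves out all else in a structure; in size the members go up to 10 non-hydrogen atoms.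

In the reactant, N6 is a tertiary nitrogen: it bears the methyl group, C8 and the terminal nitrogen N9. N9 is an amino nitrogen with two hydrogens, and H9 is the one of the pair that reacts. C8 bears a methyl group, one hydrogen and the carboxyl carbon C1, which carries a carbonyl oxygen and a hydroxyl group. One molecule gives two products in this step. C8-C1 breaks, which separates the carboxyl carbon from the rest of the skeleton. N9-H9 breaks as well, and C1-H9 forms in the same step. At the saddle point, the reacting atoms C1, H9, N9, N6 and C8 form a ring of five atoms. The carboxyl fragment becomes formic acid, in which C1 now bears the former H9. In the other product, N6-N9 rises to a double bond. There, N9 bears one hydrogen, N6 has a formal positive charge and C8 has a formal negative charge.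

Measured from the minimum at the reactant end of the path, the two barriers share one level, B3LYP-D3(BJ)/def2-SVP, which also gave geometries and harmonic frequencies; the gas counts as ideal, 1 atm, 298.15 K; in this class one molecule passes through the saddle point. The Gibbs free energy of activation is the electronic barrier plus the changes in zero-point energy and thermal enthalpy, plus the entropy term, which is minus the temperature times the change in entropy. This step has an electronic barrier of 56.2 kcal/mol; in free energy it stands at 51.6 kcal/mol: a correction of -4.6 kcal/mol. The entropy term alone comes to -0.2 kcal/mol: a single molecule keeps its translation and nearly all its rotation on the way to the saddle point. -5.5 kcal/mol is the median correction over 51 of the class's steps, and -6.5 kcal/mol to -4.6 kcal/mol holds four in five of them; the step told here lies at the upper end of that range. The rule to carry over: electronic barrier less 5.5 kcal/mol gives the barrier in free energy, within 1.0 kcal/mol for at least four in five counted steps. Applied here the rule yields 50.7 kcal/mol, the calculation 51.6 kcal/mol; that leaves 0.9 kcal/mol, which is inside the margin.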